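`CC[C:9]([CH:7]=[CH2:2])=[CH2:1].N#C/[CH:5]=[CH:8]/C#N`

Look at the ring of atoms in which the bonds change, and walk round it with me: C1, C9, C7, C2, C5, C8, and back to C1. At the saddle point these reacting atoms form a ring of six atoms. Where do they come from? Four belong to `CC[C:9]([CH:7]=[CH2:2])=[CH2:1]`, a chain with an ethyl group on C9. The other two belong to `N#C/[CH:5]=[CH:8]/C#N`, where C5 and C8 each carry a cyano group.

Now read the bonds off the drawings. C2-C5 forms, and C1-C8 forms. C2-C7 drops to a single bond, C9-C1 drops to a single bond, and C5-C8 drops to a single bond. C7-C9 rises to a double bond. What do you get? You get `CC[C:9]1=[CH:7][CH2:2][C@@H:5](C#N)[C@H:8](C#N)[CH2:1]1`, a cyclohexene that keeps the ethyl group on C9 and holds the two cyano groups on neighbouring carbons.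

The saddle point and the minima on both sides were optimised at B3LYP-D3(BJ)/def2-SVP in the gas phase. Every other level you will meet here is a single point on those geometries. Two things are open. How high is the barrier at each level? And how does each number stand against the one from the geometry's own level?

You need a convention for the energies, and here it is: barriers are counted from the separated molecules; unless something else is named they are given in electronic energy, in the gas phase, at B3LYP-D3(BJ)/def2-SVP.

Start with the geometry's own level, where the calculation finds a barrier in electronic energy above the separated molecules at B3LYP-D3(BJ)/def2-SVP in the gas phase that comes to 8.9 kcal/mol. What if the dispersion term is left out? Then you have a barrier in electronic energy above the separated molecules at B3LYP/def2-SVP//B3LYP-D3(BJ)/def2-SVP in the gas phase that comes to 18.9 kcal/mol. Next in line is the level with the triple-zeta basis set, and the single point there yields a barrier in electronic energy above the separated molecules at PBE0-D3(BJ)/def2-TZVP//B3LYP-D3(BJ)/def2-SVP in the gas phase that comes to 8.9 kcal/mol. The fourth level has a barrier in electronic energy above the separated molecules at ωB97X-D/def2-SVP//B3LYP-D3(BJ)/def2-SVP in the gas phase that comes to 12.9 kcal/mol.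

The reaction energies get a paragraph of their own, in the same order of levels. The geometry's own level has a reaction energy of -47.1 kcal/mol in electronic energy between the separate, relaxed molecules of the two sides at B3LYP-D3(BJ)/def2-SVP in the gas phase. With the dispersion term left out, you find a reaction energy of -38.2 kcal/mol in electronic energy between the separate, relaxed molecules of the two sides at B3LYP/def2-SVP//B3LYP-D3(BJ)/def2-SVP in the gas phase. Then comes a reaction energy of -52.4 kcal/mol in electronic energy between the separate, relaxed molecules of the two sides at PBE0-D3(BJ)/def2-TZVP//B3LYP-D3(BJ)/def2-SVP in the gas phase. The list closes with a reaction energy of -55.9 kcal/mol in electronic energy between the separate, relaxed molecules of the two sides at ωB97X-D/def2-SVP//B3LYP-D3(BJ)/def2-SVP in the gas phase.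

Now the shifts of the barrier against the geometry's own level. What does the dispersion term do? Here at B3LYP-D3(BJ)/def2-SVP, in electronic energy, the D3(BJ) dispersion term lowers the barrier, counted from the separated molecules, by 10.1 kcal/mol. And the third level? In this case going from B3LYP-D3(BJ)/def2-SVP to PBE0-D3(BJ)/def2-TZVP//B3LYP-D3(BJ)/def2-SVP, in electronic energy in the gas phase, moves the barrier, counted from the separated molecules, by 0.0 kcal/mol, which counts as about the same. For the fourth level, going from B3LYP-D3(BJ)/def2-SVP to ωB97X-D/def2-SVP//B3LYP-D3(BJ)/def2-SVP, in electronic energy in the gas phase, raises the barrier, counted from the separated molecules, by 4.0 kcal/mol.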